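In `C[c:7]1[c:1](O)o[cH:6][cH:9]1>>C[C:7]1=[CH:9][C@@H:6]2O[C@@:1]21O`, a hydroxyl group sits on C1 and a methyl group on the neighbouring C7, while C6 and C9 each carry one hydrogen. A carbon-carbon bond forms, an aromatic carbon-carbon bond becomes a double bond, two aromatic carbon-carbon bonds become single bonds and two aromatic carbon-oxygen bonds become single bonds: this pattern the step shares with the other members of its class, steps that start from one molecule, all from a public data set, all recomputed at one level. Of a structure only the changing bonds, and which of them have an atom in common, decide on membership; 10 non-hydrogen atoms is the largest member's size. The reactant is a furan, a five-membered aromatic ring of four carbons and one oxygen. C1 and C6 are the two carbons bonded to that oxygen, and they have no bond to each other in the reactant. The rest of the ring runs from C1 through C7 and C9 to C6. The one bond that forms is C1-C6, across the ring. C1-C7 drops to a single bond, C6-C9 drops to a single bond, and C7-C9 rises to a double bond. The new bond C1-C6 is shared by two new rings in the product: a three-membered ring of C1, C6 and the oxygen, and a four-membered ring of C1, C7, C9 and C6. C1 now bears the hydroxyl group, the ring oxygen, C6 and C7, while C6 bears its hydrogen, the ring oxygen, C1 and C9. The double bond C7-C9 has the methyl group on C7 and a hydrogen on C9. One level throughout, B3LYP-D3(BJ)/def2-SVP, gas phase, geometries and harmonic frequencies included; in this class one molecule passes through the saddle point; each barrier is taken from the minimum at the reactant end of the path. The energy that vibrations keep at absolute zero, the zero-point energy, differs between starting point and saddle point: that difference is added to the electronic barrier. This step's barrier is 94.3 kcal/mol in electronic energy and 91.5 kcal/mol with zero-point energy: a correction of -2.8 kcal/mol. -2.8 kcal/mol is the median correction over 57 of the class's steps, and -3.2 kcal/mol to -2.1 kcal/mol holds four in five of them; the step told here lies inside that range. A margin of 0.7 kcal/mol around the electronic barrier less 2.8 kcal/mol took in at least four in five of these steps: keep it for a further step. On this step the rule predicts 91.5 kcal/mol, the calculation finds 91.5 kcal/mol, 0.0 kcal/mol away, inside the margin.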